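Let us begin with what the forecaster could see, and what it could not. It had the two drawn structures, `[H]/N=C(\C)C(C)C#N` and `[H]/N=C(\C)N=C=CC`, the list of bonds that change, and the method and the medium. It had no number from the calculation.

We put the labelled reaction on the board: `[H]/N=[C:5](\C)[CH:9](C)[C:6]#[N:8]>>[H]/N=[C:5](\C)[N:8]=[C:6]=[CH:9]C`. C5 is the imine carbon, with its methyl group and its imine nitrogen. In the reactant it is bonded to C9, the carbon that carries a hydrogen, a methyl group and the cyano group made of C6 and N8. In the product C5 is attached to N8. So C9-C5 breaks and C5-N8 forms, and the carbon migrates from one end of the three-atom unit C9, C6, N8 to the other end. The reacting atoms C5, C9, C6 and N8 form a ring of four atoms at the transition state.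

Now the reasoning from the structures alone. The forecaster pictured a tight cycle with C5 bridging the two ends of the cyano unit. It reasoned that a carbon shift of this kind is intrinsically difficult, and that the cyano group would have to bend and give up part of its triple-bond character. It thought that the π system and the nitrogen lone pair on the migrating carbon might lend some relief. From this the forecaster concluded that the barrier should be high. The forecaster judged the product to be the less stable side, so it expected a late transition state. It expected the forming bond to be already fairly short, and it expected the breaking bond to be stretched beyond its usual length. The forecaster argued that the small cycle should keep both partial bonds compressed.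

We turn to the calculation and take geometry before energy. For C9-C5 the optimised reactant has a C9-C5 distance of 1.54 Å at the reactant end of the path. The saddle point shows a C9-C5 distance of 2.32 Å at the transition state. On this breaking bond, the forecast of 2.10 Å for C9-C5 was 0.22 Å too short. The other partial bond of the ring is C5-N8. Here we find a C5-N8 distance of 2.04 Å, and the same contact ends as a C5-N8 distance of 1.42 Å at the product end of the path. The blind forecast of 1.90 Å for C5-N8 at the transition state was 0.14 Å too short, which counts as a hit.

Lengths say where the atoms are; for how much bonding is left we need another measure. A word on definitions: by bond order is meant the Wiberg bond order in the IAO basis, by charge the IAO charge, at B3LYP-D3(BJ)/def2-SVP. With that settled, the saddle point has a C9-C5 bond order of 0.21 at the transition state and a C5-N8 bond order of 0.27. Put as progress, C9-C5 has made 81% of its change in bond order, while C5-N8 has made 25% of its change in bond order. As for the sequence, along the path C9-C5 changes before C5-N8, and the path has a single stage.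

The two bonds inside the cyano unit also respond. The computed structure carries a C9-C6 bond order of 1.26 at the transition state and a C6-N8 bond order of 2.19.

How high is the saddle point? The convention comes before any energy: energies are given in electronic energy at ωB97M-V/def2-TZVP//B3LYP-D3(BJ)/def2-SVP in the gas phase, unless something else is named, and a barrier is counted from the minimum at the reactant end of the path. For this shift the calculation arrives at a barrier in electronic energy above the minimum at the reactant end of the path at ωB97M-V/def2-TZVP//B3LYP-D3(BJ)/def2-SVP in the gas phase that comes to 87.6 kcal/mol. Against that number, the blind forecast of 45.0 kcal/mol for the barrier in electronic energy above the minimum at the reactant end of the path at ωB97M-V/def2-TZVP//B3LYP-D3(BJ)/def2-SVP in the gas phase was 42.6 kcal/mol too low.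

There remains the question of where along the path the saddle point lies. Counting both bonds, on average the two forming and breaking bonds stand at 53% of their change in bond order at the transition state. Regarding its position, the blind forecast that the transition state would be late does not hold: the transition state is central.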